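Which bonds are made and broken in the step `C[N:9]([CH3:7])[C@@H:4](C)[NH:3]N>>C/[N:9]=[CH:4]/C.N[NH:3][CH3:7]`?

The bonds that change in this step: a carbon-nitrogen bond forms, two carbon-nitrogen bonds break and a carbon-nitrogen single bond becomes a double bond; the members of its class, steps that start from one molecule, drawn from a public data set and recomputed here, share this pattern. The class takes in which changing bonds share an atom and leaves out all else in a structure; in size the members go up to 10 non-hydrogen atoms.

C7-N3 has to form, C7-N9 and C4-N3 have to break, and C4-N9 rises to a double bond. The reactant is a substituted hydrazine. Its inner nitrogen N3 carries one hydrogen, the terminal amino group and C4. C4 is a stereocentre drawn with four different neighbours: one hydrogen, a methyl group, N3 and N9. N9 is an amine nitrogen with three carbon neighbours: C4, the methyl carbon C7 and one further methyl group. Along the chain of the reactant, C7 stands three bonds from N3, by way of N9 and C4. At the saddle point the reacting atoms C7, N3, C4 and N9 form a ring of four atoms. Two molecules stand on the product side. One is an imine: C4 bears a hydrogen and a methyl group and has its double bond to N9, which bears the one methyl group left to it, and the two methyl groups are drawn trans across that double bond. The other is methylhydrazine, with the new bond from N3 to the methyl carbon C7.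

The two barriers told here count from the minimum at the reactant end of the path; in this class one molecule passes through the saddle point; all at B3LYP-D3(BJ)/def2-SVP in the gas phase, the geometries and harmonic frequencies too. No vibration is ever at rest; what all of them keep at absolute zero is the zero-point energy, and its change enters the barrier. This step's barrier goes from 84.0 kcal/mol in electronic energy to 80.4 kcal/mol with zero-point energy: by -3.6 kcal/mol. 156 of this class's steps give a median correction of -2.5 kcal/mol; their middle four fifths span -3.6 kcal/mol to -1.6 kcal/mol; the step told here lies at the lower end of that range. With only the electronic barrier of a further step in hand: take off 2.5 kcal/mol, keep 1.1 kcal/mol as margin; at least four of five counted steps lay inside. For this step the median correction gives 81.5 kcal/mol, the computed barrier 80.4 kcal/mol: a gap of 1.1 kcal/mol, inside the margin.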